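The drawing `COc1cc2cc(C3=NO[CH:9]C3)sc2cc1OC.COC(=O)[CH:5]=[CH2:8]>>COC(=O)[CH:5][CH2:8][C@@H:9]1CC(c2cc3cc(OC)c(OC)cc3s2)=NO1` sets out what stands around the reacting atoms. In the substrate, C9 is a ring carbon bonded to the ring oxygen and to a ring methylene; it bears one hydrogen and the unpaired electron. That ring is five-membered and also holds a carbon-nitrogen double bond, whose carbon carries the benzothiophene ring system with its two methoxy groups. In the methyl acrylate, C5 carries the ester group and C8 is the methylene end of the alkene.

What happens here is an addition of a carbon radical to an alkene bearing an acceptor group.

One bond forms, C9-C8, and C8-C5 becomes a single bond. In the product the unpaired electron stands on C5, next to the ester group. How close do C9 and C8 stand at the transition state, and how much has the alkene bond stretched there?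

The alkene bond enters with C8-C5 at 1.32 Å at the path's start. Next come C9-C8 measuring 2.29 Å at the saddle point and C8-C5 measuring 1.35 Å in the transition state. For comparison, the new bond and the former double bond appear as C9-C8 measuring 1.54 Å at the path's end and C8-C5 measuring 1.48 Å at the path's end.

How high is the climb to this structure, and where does the step finish in energy? Barriers start from the complex of the two partners, as gas-phase electronic energy. A neural network potential named OrbMol v2 gave both energies and geometries. For this addition the calculation arrives at a barrier that comes to 7.7 kcal/mol. The step closes with a reaction energy that comes to -18.8 kcal/mol between the minima at either end. The barrier counts from a single arrangement and conformer of the partners, and a lower one may exist. The potential mimics ωB97M-V/def2-TZVPD.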